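`O=[C:2]1[CH2:4][C:7](c2ccccc2)=[C:3](C(F)(F)F)[CH2:8][O:9]1`

The two lactones are six-membered rings that share one frame. C2 is the carbonyl carbon of the ring ester, bonded to O9 and to the methylene carbon C4. O9 is bonded to a second methylene carbon, C8. The ring double bond joins C7 and C3, with C7 bonded to C4 and C3 bonded to C8. C3 bears a trifluoromethyl group. C7 bears the group that varies: a phenyl ring in `O=C1CC(c2ccccc2)=C(C(F)(F)F)CO1`, a cyanomethyl group in `N#CCC1=C(C(F)(F)F)COC(=O)C1`.

Which bonds have to change? The step, written for the phenyl member, is `O=[C:2]1[CH2:4][C:7](c2ccccc2)=[C:3](C(F)(F)F)[CH2:8][O:9]1>>O=[C:2]=[O:9].FC(F)(F)[C:3]([C:7](c1ccccc1)=[CH2:4])=[CH2:8]`. C4-C2 breaks and C8-O9 breaks, and C2 and O9 leave as carbon dioxide. C2-O9, C4-C7 and C3-C8 each rise to a double bond, and C7-C3 drops to a single bond. The varied group therefore stands next to C4, an atom that loses a bond.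

What should the group do to the barrier? The forecaster reasoned that the two bonds would break in one step, somewhat out of step with each other, leaving positive character on the carbon fragment. It argued that the trifluoromethyl group would disfavor such character at C3 and would shift it toward C4 and C7. The forecaster expected a phenyl ring on C7 to delocalize that character and to stabilize the transition state more than the reactant. The forecaster expected no such help from the cyanomethyl group, with its cyano group insulated by a saturated carbon. It concluded that the phenyl member would have the lower barrier and that the margin would be moderate.

Energies are given in electronic energy at ωB97M-V/def2-TZVP//B3LYP-D3(BJ)/def2-SVP in the gas phase, unless something else is named, and a barrier is counted from the reactant at its lowest located minimum. The direction of the effect, in the computed energies: the blind forecast that the phenyl member would have the lower barrier holds: the barrier in electronic energy above the reactant at its lowest located minimum at ωB97M-V/def2-TZVP//B3LYP-D3(BJ)/def2-SVP in the gas phase for the phenyl member, 43.9 kcal/mol, is lower than that for the cyanomethyl member, 45.6 kcal/mol. In the calculation, the barrier in electronic energy above the reactant at its lowest located minimum at ωB97M-V/def2-TZVP//B3LYP-D3(BJ)/def2-SVP in the gas phase of the phenyl member lies 1.7 kcal/mol below that of the cyanomethyl member. The blind forecast of 2.5 kcal/mol for the gap by which the phenyl member would lie below the other, both barriers taken in electronic energy above the reactant at its lowest located minimum at ωB97M-V/def2-TZVP//B3LYP-D3(BJ)/def2-SVP in the gas phase, came out 0.8 kcal/mol too large, which counts as a hit. For comparison, the barrier in electronic energy above the reactant at its lowest located minimum at B3LYP-D3(BJ)/def2-SVP in the gas phase for the phenyl member, 38.0 kcal/mol, is lower than that for the cyanomethyl member, 40.3 kcal/mol.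

What do the two transition states look like? By bond order is meant the Wiberg bond order in the IAO basis, at B3LYP-D3(BJ)/def2-SVP. The varied group stands next to C4. The bond to ask about next is C4-C2. C4-C2 at the transition state of the phenyl member, 1.76 Å, is shorter than that bond at the transition state of the cyanomethyl member, 1.83 Å. In terms of bond order, the share of its change in bond order that C4-C2 has made at the transition state of the cyanomethyl member, 42%, is larger than that at the transition state of the phenyl member, 35%.

How does the carbon-oxygen bond stand? C8-O9 at the transition state of the phenyl member, 2.21 Å, is longer than that bond at the transition state of the cyanomethyl member, 2.09 Å. For this bond, C8-O9 has made 72% of its change in bond order at the transition state of the phenyl member, and C8-O9 has made 67% of its change in bond order at the transition state of the cyanomethyl member. Within each member, the two bonds compare in this way: at the transition state of the phenyl member, C8-O9 is further along than C4-C2, and at the transition state of the cyanomethyl member, C8-O9 is further along than C4-C2. The transition state is central in both members.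

Where does the step end? The reaction energy in electronic energy between the separate, relaxed molecules of the two sides at ωB97M-V/def2-TZVP//B3LYP-D3(BJ)/def2-SVP in the gas phase for the phenyl member, 1.4 kcal/mol, is higher than that for the cyanomethyl member, 0.3 kcal/mol.

Does the C4-C2 distance at the transition state go along with the barrier?

In this pair the lower barrier in electronic energy above the reactant at its lowest located minimum at ωB97M-V/def2-TZVP//B3LYP-D3(BJ)/def2-SVP in the gas phase goes with the shorter C4-C2 distance at the transition state.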